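What could the forecaster see, and what could it not? It saw two drawn structures and the bonds that change, along with the level and the medium. It saw no energy and no distance from the calculation. A drawing holds neither of these, and nothing in it gives the shape of a transition state.

The drawing is this: `CO[C@H:1]1[CH:6]=[C:7](C2CC2)[C:4]1=O>>CO/[CH:1]=[CH:6]/[C:7](C1CC1)=[C:4]=O`. The step drawn here, read from left to right, is an electrocyclic ring opening of a cyclobutenone to a vinylketene.

What can be read off it? The reactant is a four-membered ring with a ketone in it. C1 carries the methoxy group and is bonded to C4, the carbonyl carbon, and to C6. C7 carries the cyclopropyl group and is joined to C6 by the double bond of the ring. Reading across to the product, C4-C1 breaks, C4-C7 rises to a double bond, C6-C1 rises to a double bond and C7-C6 drops to a single bond. The methoxy group is drawn trans across the new double bond at C1.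

Three things then have to be known: how far the breaking bond stretches, how high the climb is, and where on the path the transition state lies. The forecaster inferred from the drawn product that the methoxy group would rotate outward as C1 turned planar. It reasoned that this outward turn would stabilise the transition state and bring the barrier somewhat below that of a bare cyclobutenone. The forecaster judged the cyclopropyl group too remote from the breaking bond to have much influence. It guessed one figure for the barrier from these considerations. The forecaster guessed a length for the stretched C4-C1 bond from what it assumed of such ring openings. The forecaster assumed that the reaction would be close to thermoneutral. It concluded that the transition state should be central, near the middle of the path.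

Is there a genuine saddle point to measure at all? The optimised structure has a single imaginary frequency of 584i cm-1. What does the breaking bond look like there? The ring starts with C4-C1 at 1.58 Å at the reactant end of the path. The saddle point has C4-C1 at 2.10 Å at the transition state. The forecast of 2.12 Å for C4-C1 came out 0.02 Å too long, which counts as a hit.

Now the height, and a height needs a convention. The level is ωB97M-V/def2-TZVP//B3LYP-D3(BJ)/def2-SVP in the gas phase and the energies are given in electronic energy, unless something else is named; a barrier is counted from the minimum at the reactant end of the path.

Does the surrounding medium matter? Going from the gas phase to the SMD (solvation model based on density) continuum model of acetonitrile at B3LYP-D3(BJ)/def2-SVP, in electronic energy, moves the barrier, counted from the reactant at its lowest located minimum, by 0.7 kcal/mol, which counts as about the same. The other end of the polarity scale can be tried as well. Going from the gas phase to the SMD (solvation model based on density) continuum model of toluene at B3LYP-D3(BJ)/def2-SVP, in electronic energy, moves the barrier, counted from the reactant at its lowest located minimum, by 0.8 kcal/mol, which counts as about the same.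

And how much hangs on the choice of method? The barrier in electronic energy above the minimum at the reactant end of the path in the gas phase, always with the saddle point and the minima on both sides as optimised at B3LYP-D3(BJ)/def2-SVP, comes to 22.0 kcal/mol at B3LYP-D3(BJ)/def2-SVP, 25.6 kcal/mol at M06-2X/6-311+G(d,p), 24.5 kcal/mol at PBE0-D3(BJ)/def2-SVP, 26.4 kcal/mol at ωB97X-D/6-311+G(d,p) and 26.1 kcal/mol at ωB97M-V/def2-TZVP. The blind forecast of 26.0 kcal/mol for the barrier in electronic energy above the minimum at the reactant end of the path at ωB97M-V/def2-TZVP//B3LYP-D3(BJ)/def2-SVP in the gas phase came out 0.1 kcal/mol too low, which counts as a hit.

What separates the two ends of the path? The calculation assigns the step a reaction energy in electronic energy between the minima at the two ends of the path at ωB97M-V/def2-TZVP//B3LYP-D3(BJ)/def2-SVP in the gas phase that comes to 0.2 kcal/mol.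

Where on the path does the transition state lie? Charges are IAO charges and bond orders are Wiberg bond orders in the IAO basis, at B3LYP-D3(BJ)/def2-SVP. Does charge shift on the two carbons of the breaking bond? The carbonyl carbon has a charge of 0.34 e on C4 at the reactant end of the path, beside a charge of 0.33 e on C4 at the transition state. The methoxy-bearing carbon has a charge of 0.04 e on C1 at the reactant end of the path, beside a charge of 0.00 e on C1 at the transition state.

How far have the bonds themselves come? The breaking bond stands as C4-C1 with a bond order of 0.41, and C4-C1 has covered 56% of the way to its product bond order. The other ring bonds show C4-C7 with a bond order of 1.29, C6-C1 with a bond order of 1.29 and C7-C6 with a bond order of 1.39. Does the path break into separate events? Along the path the bonds change in one stage. On the position of the saddle point along the path, the blind forecast that the transition state would be central holds: this is a central transition state.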